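Start with what the two drawings give. In the diene `Br/[CH:6]=[CH:7]/[CH:2]=[CH2:9]`, the bromine sits on C6 at one end of the four-carbon chain, and the other end, C9, is a methylene end. In the second molecule, `CC(=O)/[CH:1]=[CH:5]/Cl`, C1 and C5 are the two carbons of the double bond: C1 carries the acetyl group and C5 carries the chlorine. Each end of the diene has to bond to one carbon of that double bond, and a ring of six carbons closes.

There are two ways to pair the ends. On the meta paths, C9-C1 and C6-C5 form: the methylene end goes to the carbon with the acetyl group, and the carbon with the bromine goes to the carbon with the chlorine. The ring then has C5 between C6 and C1. On the ortho paths, C9-C5 and C6-C1 form, and the ring has C1 between C6 and C5. In every case C2-C7 rises to a double bond, while C9-C2, C7-C6 and the old double bond between C1 and C5 each drop to a single bond.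

Within each pairing the new bonds are the same, and the paths go by the names exo and endo. That makes four products as drawn: exo meta `CC(=O)[C@H:1]1[CH2:9][CH:2]=[CH:7][C@H:6](Br)[C@@H:5]1Cl`, endo meta `CC(=O)[C@H:1]1[CH2:9][CH:2]=[CH:7][C@@H:6](Br)[C@@H:5]1Cl`, endo ortho `CC(=O)[C@@H:1]1[C@H:6](Br)[CH:7]=[CH:2][CH2:9][C@H:5]1Cl` and exo ortho `CC(=O)[C@H:1]1[C@H:5](Cl)[CH2:9][CH:2]=[CH:7][C@@H:6]1Br`. The two products of one pairing differ in their drawn configuration at C6. In the calculation, the reacting atoms form a ring of six atoms at each transition state, with the diene s-cis.

That leaves plain questions for anyone planning this reaction. How far has each new bond come at each transition state? How high is each barrier? Does the pairing of the ends or the exo and endo name separate the paths?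

A word on the measure of bond change: the bond orders are of Wiberg's kind, in the IAO basis, at B3LYP-D3(BJ)/def2-SVP.

Take the exo meta path. Its optimised structure has C9-C1 at 2.32 Å and C6-C5 at 2.15 Å at the transition state of the exo meta path. C9-C1 has made 33% of its change in bond order, and C6-C5 has made 39% of its change in bond order.

The endo meta path makes the same pair of bonds, and its structure has C9-C1 at 2.29 Å and C6-C5 at 2.18 Å at the transition state of the endo meta path. C9-C1 has made 32% of its change in bond order, and C6-C5 has made 39% of its change in bond order.

Now the other pairing. The endo ortho path shows C9-C5 at 2.06 Å and C6-C1 at 2.47 Å at the transition state of the endo ortho path. C9-C5 has made 46% of its change in bond order, and C6-C1 has made 24% of its change in bond order.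

The exo ortho path shows C9-C5 at 2.07 Å and C6-C1 at 2.47 Å at the transition state of the exo ortho path. C9-C5 has made 45% of its change in bond order, and C6-C1 has made 27% of its change in bond order.

How high are these four barriers? Energies are given in electronic energy at ωB97M-V/def2-TZVP//B3LYP-D3(BJ)/def2-SVP in the gas phase, unless something else is named, and a barrier is counted from the separated molecules. Set side by side, in rising order of the barrier in electronic energy above the separated molecules at ωB97M-V/def2-TZVP//B3LYP-D3(BJ)/def2-SVP in the gas phase: the endo ortho path, 16.6 kcal/mol, and the exo ortho path, 17.2 kcal/mol, and the exo meta path, 17.5 kcal/mol, and the endo meta path, 17.6 kcal/mol, about the same. Across the four paths the calculation has a range of 0.9 kcal/mol between the lowest and the highest value of the barrier in electronic energy above the separated molecules at ωB97M-V/def2-TZVP//B3LYP-D3(BJ)/def2-SVP in the gas phase in the series.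

Now the two ortho paths. The barrier in electronic energy above the separated molecules at ωB97M-V/def2-TZVP//B3LYP-D3(BJ)/def2-SVP in the gas phase of the endo ortho path and that of the exo ortho path lie 0.6 kcal/mol apart, which counts as about the same. The endo ortho path and the exo ortho path lie too close to name a winner.

Next, the shape of the transition states. The transition state is early in all four paths. Which new bond has come further on the ortho paths? At the transition state of the exo ortho path, C9-C5 is further along than C6-C1. At the transition state of the endo ortho path, C6-C1 is less advanced than C9-C5.

How do the two distances stand on the meta paths? C9-C1 at the transition state of the exo meta path, 2.32 Å, is longer than C6-C5, 2.15 Å. C9-C1 at the transition state of the endo meta path, 2.29 Å, is longer than C6-C5, 2.18 Å.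

What about the far end of each path, the finished ring? In rising order of the reaction energy in electronic energy between the separate, relaxed molecules of the two sides at ωB97M-V/def2-TZVP//B3LYP-D3(BJ)/def2-SVP in the gas phase: the exo ortho path, -50.1 kcal/mol; the exo meta path, -48.2 kcal/mol, and the endo ortho path, -47.5 kcal/mol, and the endo meta path, -47.3 kcal/mol, about the same.

The method behind the optimised structures gives barriers of its own. The endo ortho path has a barrier of 9.4 kcal/mol in electronic energy above the separated molecules at B3LYP-D3(BJ)/def2-SVP in the gas phase on the endo ortho path. The exo ortho path has a barrier of 10.0 kcal/mol in electronic energy above the separated molecules at B3LYP-D3(BJ)/def2-SVP in the gas phase on the exo ortho path. The exo meta path has a barrier of 11.2 kcal/mol in electronic energy above the separated molecules at B3LYP-D3(BJ)/def2-SVP in the gas phase on the exo meta path. The endo meta path has a barrier of 11.2 kcal/mol in electronic energy above the separated molecules at B3LYP-D3(BJ)/def2-SVP in the gas phase on the endo meta path.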